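Which bonds have to be made and broken to get from the left side to the right side of `C/[C:1]([N:8]=[N+:6]=[N-:9])=[N:7]\c1ccc(C2CC2)cc1>>C[c:1]1[n:8][n:6][n:9][n:7]1-c1ccc(C2CC2)cc1`?

As drawn, from left to right, this step is an azide-tetrazole ring closure.

N7-N9 forms, and that is the one new bond between atoms that are apart in the reactant; no bonded pair on the left comes apart on the right. Let me take the two sides in turn. On the left stands an open-chain imidoyl azide. Its azide group is a chain of three nitrogens on C1: N8 is the nitrogen bonded to C1, N6 is the central one with the formal positive charge, and N9 is the chain's end with the formal negative charge. N7 is the imine nitrogen, joined to C1 by a double bond. On the right stands a tetrazole, an isomer of the reactant with the same atoms. The product holds a five-membered ring of one carbon and four nitrogens, and it carries no formal charges. Written with alternating bonds, the ring shows two further changes at C1. C1-N8 rises to a double bond. N7-C1 drops to a single bond. Away from C1, N8-N6 also drops to a single bond. Beyond the ring, a methyl group sits on C1, and a para-cyclopropylphenyl group sits on N7.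

Throughout this class one molecule becomes another; for both reaction energies the reactant side's energy is taken off the product side's: a difference between the reactant and the product, each at its lowest located minimum; the geometries, the harmonic frequencies and the energies all come from one level, B3LYP-D3(BJ)/def2-SVP in the gas phase. In electronic energy the reaction energy is -12.6 kcal/mol, with zero-point energy -11.0 kcal/mol: this step's correction comes to +1.6 kcal/mol. Every vibration keeps some energy even at absolute zero, its zero-point energy; the number of molecules stays the same, so no free motion is traded for vibration: the correction comes from vibrations that have grown stiffer or softer. Across all classes, over 14,077 computed steps in which one molecule becomes another (none larger than 26 non-hydrogen atoms), the corrections have their median at 0.0 kcal/mol; -0.9 kcal/mol to +1.8 kcal/mol holds four in five; so a step of no known class is estimated by its electronic reaction energy unchanged, with 1.8 kcal/mol as the margin. Counting this class alone, 401 steps give a median correction of +1.0 kcal/mol, four in five between +0.9 kcal/mol and +1.7 kcal/mol; this step lies inside that range. To estimate the reaction energy with zero-point energy of a further step of this class, add 1.0 kcal/mol to its electronic reaction energy and allow 0.7 kcal/mol, as far as that range reaches from the median; the margins told here describe the correction's spread, not the reaction energy's accuracy. This step by the coarser rule: -12.6 kcal/mol unchanged, against -11.0 kcal/mol from the calculation, a gap of 1.6 kcal/mol, inside that rule's margin of 1.8 kcal/mol. By the class's rule the estimate is -12.6 kcal/mol plus 1.0 kcal/mol, or -11.6 kcal/mol: a gap of 0.6 kcal/mol to the computed -11.0 kcal/mol, inside that rule's margin of 0.7 kcal/mol; here the class's rule comes nearer.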